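The step is drawn as `CCC(=O)[C:4]([CH-:7][N+:6](C)=[CH2:1])=[C:3](C)[CH3:8]>>CCC(=O)/[C:4](=[CH:7]/[N:6](C)[CH3:1])[C:3](C)=[CH2:8]`. Start on the left. C1 is a methylene end, doubly bonded to N6, and N6 bears the formal positive charge and a methyl group. N6 is also bonded to C7, a carbon with one hydrogen and the formal negative charge. C7 stands on C4, which carries a propanoyl group. C4 is doubly bonded to C3, and C3 carries two methyl groups. One of these is C8, the carbon that bears H8.

Which bonds have to change between the two sides of the drawing? As drawn, from left to right, this step is a [1,6] shift of hydrogen from a methyl group, cis to the dipole on the far carbon of the vinyl group, to the methylene end of a vinyl azomethine ylide, giving an N-methyl-1-aminodiene. H8-C8 breaks and H8-C1 forms. In the drawn product, C1 is a methyl group on N6, and C8 is a methylene end on C3. C8-C3 rises to a double bond, and so does C4-C7. C3-C4 drops to a single bond, and so does N6-C1. The formal charges on N6 and C7 are gone from the right-hand side.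

That settles the bonds. How high is the saddle point between these two structures? The saddle point and the minima on both sides were optimised at B3LYP-D3(BJ)/def2-SVP in the gas phase. Unless something else is named, an energy here is an electronic energy at B3LYP-D3(BJ)/def2-SVP in the gas phase and a barrier is counted from the reactant at its lowest located minimum. For this transfer of H8 the calculation finds a 4.5 kcal/mol barrier in electronic energy above the reactant at its lowest located minimum at B3LYP-D3(BJ)/def2-SVP in the gas phase. The step as a whole carries a -27.9 kcal/mol reaction energy in electronic energy between the reactant and the product, each at its lowest located minimum at B3LYP-D3(BJ)/def2-SVP in the gas phase.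

How much do these two numbers depend on the level? Every further level below is a single-point calculation on those optimised structures. Take B3LYP/6-31G(d) next: what barrier does it give? Its value is a 5.4 kcal/mol barrier in electronic energy above the reactant at its lowest located minimum at B3LYP/6-31G(d)//B3LYP-D3(BJ)/def2-SVP in the gas phase. For the whole step it gives a -29.6 kcal/mol reaction energy in electronic energy between the reactant and the product, each at its lowest located minimum at B3LYP/6-31G(d)//B3LYP-D3(BJ)/def2-SVP in the gas phase. From B3LYP-D3(BJ)/def2-SVP to B3LYP/6-31G(d)//B3LYP-D3(BJ)/def2-SVP the barrier, counted from the reactant at its lowest located minimum, moves by 0.9 kcal/mol: the two values count as about the same; both barriers are in electronic energy in the gas phase.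

Now a level with another functional and another basis set, ωB97M-V/def2-TZVP: what does the saddle point come to there? The single points yield an 8.7 kcal/mol barrier in electronic energy above the reactant at its lowest located minimum at ωB97M-V/def2-TZVP//B3LYP-D3(BJ)/def2-SVP in the gas phase. The reactant and product, for their part, are separated by a -29.6 kcal/mol reaction energy in electronic energy between the reactant and the product, each at its lowest located minimum at ωB97M-V/def2-TZVP//B3LYP-D3(BJ)/def2-SVP in the gas phase. From B3LYP-D3(BJ)/def2-SVP to ωB97M-V/def2-TZVP//B3LYP-D3(BJ)/def2-SVP the barrier, counted from the reactant at its lowest located minimum, rises by 4.2 kcal/mol; both barriers are in electronic energy in the gas phase.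

What are the two numbers at the one level that remains? The saddle point stands at a 7.7 kcal/mol barrier in electronic energy above the reactant at its lowest located minimum at ωB97X-D/def2-TZVP//B3LYP-D3(BJ)/def2-SVP in the gas phase. The step overall comes out with a -29.7 kcal/mol reaction energy in electronic energy between the reactant and the product, each at its lowest located minimum at ωB97X-D/def2-TZVP//B3LYP-D3(BJ)/def2-SVP in the gas phase. From B3LYP-D3(BJ)/def2-SVP to ωB97X-D/def2-TZVP//B3LYP-D3(BJ)/def2-SVP the barrier, counted from the reactant at its lowest located minimum, rises by 3.2 kcal/mol; both barriers are in electronic energy in the gas phase.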